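I start with the bonds. In `ClC(Cl)=[C:2]([NH2+:1]c1ccc(Cl)cc1)[O-:5].[OH2:3]>>ClC(Cl)=[C:2]([NH:1]c1ccc(Cl)cc1)[OH:5].[OH2:3]` two bonds have to form, H1-O3 and O5-H3, and two have to break, H1-N1 and O3-H3. The step drawn here, read from left to right, is a proton transfer step of an addition of a nitrogen nucleophile to a heterocumulene (the proton moves in the zwitterion over one relay molecule).

I read the left side now. In `[O-:5][C:2]([NH2+:1]c1ccc(Cl)cc1)=C(Cl)Cl`, N1 has a formal plus charge. It carries two hydrogens, one of them H1, and it is bonded to the chlorinated benzene ring and to C2. O5 has a formal minus charge and is bonded to C2 as well. So both charged atoms are neighbours of C2. C2 also has a double bond to a carbon that holds two chlorine atoms. The relay molecule `[OH2:3]` brings O3, and H3 is one of its two hydrogens.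

Now I track the hydrogens. H1 leaves N1 and lands on O3. H3 leaves O3 and lands on O5. O3 therefore hands on one hydrogen and takes another, and it comes out as `[OH2:3]`. The other product is `[OH:5][C:2]([NH:1]c1ccc(Cl)cc1)=C(Cl)Cl`. There N1 is neutral and keeps one hydrogen, O5 is neutral and carries the former H3, and the double bond at C2 is still drawn. Both formal charges are gone.

I fix the terms. Energies are given in electronic energy at B3LYP-D3(BJ)/ma-def2-SVP (with p functions on hydrogen) in a conductor-like polarizable continuum model of water, unless something else is named, and a barrier is counted from the complex of the two partners; the geometries were optimised in that medium too. By bond order is meant the Wiberg bond order in the IAO basis.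

I look at H1 between N1 and O3, and at H3 between O3 and O5. 26% into the stretch of the path in which the bonds change, the electronic energy at B3LYP-D3(BJ)/ma-def2-SVP (with p functions on hydrogen) in a conductor-like polarizable continuum model of water stands at 3.5 kcal/mol above the complex of the two partners; H1-O3 is 1.45 Å long (bond order 0.23), O5-H3 is 1.53 Å long (0.19), H1-N1 is 1.10 Å long (0.65), O3-H3 is 1.01 Å long (0.68).

Where does the transition state lie? The transition state comes at 40% of the stretch of the path in which the bonds change. How high does it stand? The calculation gives a barrier of 6.9 kcal/mol in electronic energy above the complex of the two partners at B3LYP-D3(BJ)/ma-def2-SVP (with p functions on hydrogen) in a conductor-like polarizable continuum model of water. Beside it stands a barrier of 8.0 kcal/mol in electronic energy above the complex of the two partners at ωB97M-V/def2-TZVP//B3LYP-D3(BJ)/ma-def2-SVP (with p functions on hydrogen) in a conductor-like polarizable continuum model of water.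

How far have the bond changes come at that point? Judged by how far the bond changes have come at the transition state, 39% on average (under 40% early, over 60% late), the transition state is early; the per cent of the stretch says where it lies on the way, which is another measure. How do the two bonds at H1 compare there? At the transition state, H1-O3 and H1-N1 are about equally far along. And the two bonds at H3? At the transition state, O3-H3 and O5-H3 are about equally far along. How does H1-N1 stand against O3-H3? At the transition state, O3-H3 is less advanced than H1-N1.

Do O5-H3 and O3-H3 change together or one after the other? Along the path O5-H3 and O3-H3 change together. Where do the two bonds at H1 make their change? H1-O3 reaches half of its change at 40% of the stretch of the path in which the bonds change, and H1-N1 reaches half of its change at 41% of that stretch. The path has a single stage.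

I return to H1 and H3. 73% into the stretch of the path in which the bonds change, the electronic energy at B3LYP-D3(BJ)/ma-def2-SVP (with p functions on hydrogen) in a conductor-like polarizable continuum model of water stands at 4.5 kcal/mol below the complex of the two partners; H1-O3 is 0.99 Å long (bond order 0.74), O5-H3 is 1.01 Å long (0.66), H1-N1 is 1.73 Å long (0.13), O3-H3 is 1.53 Å long (0.20). The point at 73% of that stretch is not the path's end: its energy stands 6.1 kcal/mol above the minimum at the product end of the path. The step carries a reaction energy in electronic energy between the minima at the two ends of the path at B3LYP-D3(BJ)/ma-def2-SVP (with p functions on hydrogen) in a conductor-like polarizable continuum model of water that comes to -10.6 kcal/mol.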